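Groups first, straight off the drawing `CC(=O)O[C@H:5]1[CH:6]=[C:3](C)[O:2]1>>CC(=O)O/[CH:5]=[CH:6]/[C:3](C)=[O:2]`: the acetoxy group sits on C5, which is a stereocentre, and a methyl group sits on C3, while C6, between them, bears a hydrogen.

The step drawn here, read from left to right, is a four-electron ring opening of a 2H-oxete.

The reactant is a four-membered ring of one oxygen and three carbons, with its one ring double bond drawn between C3 and C6. The product is an open-chain methyl ketone, with a carbon-carbon double bond next to the carbonyl and the acetoxy group on the other end of that double bond.

One bond breaks: O2-C5 is lost, and the ring opens there. No new pair of atoms becomes bonded. The rest is a change of bond type along the same atoms: C3-C6 drops to a single bond, O2-C3 rises to a double bond and becomes the ketone carbonyl, and C6-C5 rises to a double bond. C5 is an alkene carbon on the product side, so its stereocentre is gone. The new double bond is drawn E, with the acetate oxygen and C3 on opposite sides of C6-C5.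

Geometries, harmonic frequencies and energies are all computed at B3LYP-D3(BJ)/def2-SVP in the gas phase; in this class one molecule becomes another; a reaction energy here is the product side's energy less the reactant side's, taken between the reactant and the product, each at its lowest located minimum; each species counts as an ideal gas at 1 atm, 298.15 K. For this step the calculation gives a reaction energy of -27.7 kcal/mol in electronic energy and of -28.8 kcal/mol in free energy: its correction is -1.1 kcal/mol. By itself the entropy term is -0.9 kcal/mol: no molecule is gained or lost, so little free motion is traded for vibration or back; beside the entropy term stands -0.2 kcal/mol of zero-point energy and thermal enthalpy. Over all 14,077 computed steps in which one molecule becomes another, whatever their class, none larger than 26 non-hydrogen atoms, around a median of 0.0 kcal/mol, four in five of the corrections lie from -1.7 kcal/mol to +2.8 kcal/mol; for any such step of a class not counted here the electronic reaction energy stands as the estimate; margin 2.8 kcal/mol. Counting this class alone, 319 steps give a median correction of -1.3 kcal/mol, four in five between -2.0 kcal/mol and -0.7 kcal/mol; this step's own correction lies inside that range. The finer rule puts the reaction energy in free energy of a further step of the class at its electronic reaction energy less 1.3 kcal/mol, margin 0.7 kcal/mol (how far that range reaches from its median); what the margin covers is the correction's spread, not the error of a reaction energy. This step by the coarser rule: -27.7 kcal/mol unchanged, against -28.8 kcal/mol from the calculation, a gap of 1.1 kcal/mol, inside that rule's margin of 2.8 kcal/mol. By the class's rule the estimate is -27.7 kcal/mol less 1.3 kcal/mol, or -29.0 kcal/mol: a gap of 0.2 kcal/mol to the computed -28.8 kcal/mol, inside that rule's margin of 0.7 kcal/mol; here the class's rule comes nearer.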